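`Fc1cccc([N:3]=[N+:5]=[N-:4])c1.CO/[CH:8]=[CH:9]/C#N`

Move one group around the aromatic ring on N3, or swap it for another: what becomes of the barrier of this cycloaddition, and what else at the saddle point changes from member to member?

Start with the drawing, here for the 3-fluorophenyl member: `Fc1cccc([N:3]=[N+:5]=[N-:4])c1.CO/[CH:8]=[CH:9]/C#N>>CO[C@@H:8]1[N:3](c2cccc(F)c2)[N:5]=[N:4][C@H:9]1C#N`. The azide chain runs N3, N5, N4. The aromatic ring hangs on N3, and N4 is the free end of the chain. The other reactant, `CO/[CH:8]=[CH:9]/C#N`, is an alkene with a methoxy group on C8 and a cyano group on C9. Two bonds form, N3-C8 and N4-C9. On the way to the product, `CO[C@H:8]1[C@H:9](C#N)[N:4]=[N:5][N:3]1c1cccc(F)c1`, N3-N5 drops to a single bond and C8-C9 drops to a single bond. The methoxy carbon ends up bonded to the nitrogen that holds the aromatic ring, and the cyano carbon ends up bonded to the terminal nitrogen. At the transition state the reacting atoms form a ring of five atoms: N3, N5, N4, C9 and C8. All of this is common to the series. Every member uses this alkene, the reacting atoms keep these labels, and the ring size at the transition state is five throughout.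

What differs is the azide. The five are `[N-:4]=[N+:5]=[N:3]c1cccc(F)c1` for the 3-fluorophenyl member, `[N-:4]=[N+:5]=[N:3]c1ccc(Cl)cc1` for the 4-chlorophenyl member, `[N-:4]=[N+:5]=[N:3]c1cccc(Cl)c1` for the 3-chlorophenyl member, `[N-:4]=[N+:5]=[N:3]c1ccccc1Cl` for the 2-chlorophenyl member and `N#Cc1cccc([N:3]=[N+:5]=[N-:4])c1` for the 3-cyanophenyl member. In none of them is the varied group bonded to a reacting atom; it always stands on the aromatic ring, and that ring is attached through N3. Two ways of sorting them are worth keeping apart. By place: the 3-fluorophenyl, 3-chlorophenyl and 3-cyanophenyl members carry their group meta to N3, the 4-chlorophenyl member has its chlorine para, and the 2-chlorophenyl member has its chlorine ortho, on the ring carbon right beside the one bonded to N3. By kind of group: three members carry chlorine, one carries fluorine and one carries a cyano group. That gives a chlorine set, where the atom stays and the place changes, and a meta set, where the place stays and the group changes. Does the place of the chlorine matter for the barrier? Does the identity of the meta group?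

Energies from here on need one convention: unless something else is named, an energy here is an electronic energy at ωB97M-V/def2-TZVP on geometries from B3LYP-D3(BJ)/def2-SVP in the gas phase and a barrier is counted from the separated molecules. How high is the climb for each member? The five transition states stand, in rising order of the barrier in electronic energy above the separated molecules at ωB97M-V/def2-TZVP//B3LYP-D3(BJ)/def2-SVP in the gas phase: the 2-chlorophenyl member, 19.7 kcal/mol; the 3-fluorophenyl member, 21.7 kcal/mol, and the 4-chlorophenyl member, 21.7 kcal/mol, and the 3-chlorophenyl member, 21.8 kcal/mol, and the 3-cyanophenyl member, 21.9 kcal/mol, about the same. The series covers a range of 2.2 kcal/mol between the lowest and the highest value of the barrier in electronic energy above the separated molecules at ωB97M-V/def2-TZVP//B3LYP-D3(BJ)/def2-SVP in the gas phase in the series.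

Now other quantities, one at a time, beginning with the energy of the finished ring against the two starting molecules. Across the step as a whole, in rising order of the reaction energy in electronic energy between the separate, relaxed molecules of the two sides at ωB97M-V/def2-TZVP//B3LYP-D3(BJ)/def2-SVP in the gas phase: the 2-chlorophenyl member, -25.3 kcal/mol; the 3-fluorophenyl member, -23.2 kcal/mol, and the 4-chlorophenyl member, -23.2 kcal/mol, and the 3-chlorophenyl member, -23.1 kcal/mol, and the 3-cyanophenyl member, -22.9 kcal/mol, about the same.

Next come the saddle points themselves. By bond order is meant the Wiberg bond order in the IAO basis, by charge the IAO charge, at B3LYP-D3(BJ)/def2-SVP. How evenly do the two new bonds come in? The calculation finds a synchronicity of 0.94 at the transition state of the 3-fluorophenyl member, a synchronicity of 0.95 at the transition state of the 4-chlorophenyl member and a synchronicity of 0.94 at the transition state of the 3-chlorophenyl member. Alongside these stand a synchronicity of 0.95 at the transition state of the 2-chlorophenyl member and a synchronicity of 0.92 at the transition state of the 3-cyanophenyl member.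

A length, then: what does the bond at the free end of the azide look like from member to member? The optimised structures have an N4-C9 distance of 2.12 Å at the transition state of the 3-fluorophenyl member, an N4-C9 distance of 2.12 Å at the transition state of the 4-chlorophenyl member and an N4-C9 distance of 2.11 Å at the transition state of the 3-chlorophenyl member. The remaining two have an N4-C9 distance of 2.10 Å at the transition state of the 2-chlorophenyl member and an N4-C9 distance of 2.10 Å at the transition state of the 3-cyanophenyl member.

Now a charge, on the nitrogen that carries the varied ring. Computed values include N3 with a charge of -0.18 e at the transition state of the 3-fluorophenyl member, N3 with a charge of -0.18 e at the transition state of the 4-chlorophenyl member and N3 with a charge of -0.19 e at the transition state of the 3-chlorophenyl member. The set is completed by N3 with a charge of -0.18 e at the transition state of the 2-chlorophenyl member and N3 with a charge of -0.19 e at the transition state of the 3-cyanophenyl member.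

One question remains: how far along the path does each transition state stand? The two forming bonds have made 38% of their change in bond order on average at the transition state of the 3-fluorophenyl member, and the transition state of the 3-fluorophenyl member is early. With chlorine para, the two forming bonds have made 38% of their change in bond order on average at the transition state of the 4-chlorophenyl member, and the transition state of the 4-chlorophenyl member is early. With chlorine meta, the two forming bonds have made 38% of their change in bond order on average at the transition state of the 3-chlorophenyl member, and the transition state of the 3-chlorophenyl member is early. With the cyano group meta, the two forming bonds have made 38% of their change in bond order on average at the transition state of the 3-cyanophenyl member, and the transition state of the 3-cyanophenyl member is early. With chlorine ortho, the two forming bonds have made 40% of their change in bond order on average at the transition state of the 2-chlorophenyl member, and the transition state of the 2-chlorophenyl member is central.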